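The forecaster could see the structures and the bonds that change, and it could see no number from the calculation. Like a chemist sketching a route on a napkin, it could work from the drawing alone. The reaction as drawn is `COc1ccc([C:1]#[N+:7][O-:4])cc1.O=C[C:5](Cl)=[CH2:9]>>COc1ccc([C:1]2=[N:7][O:4][C@@:5](Cl)(C=O)[CH2:9]2)cc1`. The step drawn here, read from left to right, is a 1,3-dipolar cycloaddition of a nitrile oxide to an alkene. Partner A is `COc1ccc([C:1]#[N+:7][O-:4])cc1`, which bears C1, O4 and N7, and partner B is `[CH2:9]=[C:5](Cl)C=O`, which bears C5 and C9.

Take the drawing atom by atom. The para-methoxyphenyl group stands on C1, and C1, N7 and O4 make a chain of three atoms. C5 carries the chlorine and the aldehyde group, and C9 is the methylene end of the alkene. Two bonds form, C1-C9 and O4-C5, and a five-membered ring closes through C1, N7, O4, C5 and C9. C9-C5 drops to a single bond, and C1-N7 drops from a triple to a double bond. In the product C5 holds the chlorine, the aldehyde group, O4 and C9.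

The forecaster reasoned that the methoxy group would push electron density into the dipole, and that the chlorine and the aldehyde would pull density out of the alkene. It reasoned that C9 would welcome attack by C1 as the electron-poor end of the alkene. The forecaster expected that attack to be the part of the ring closure that had got furthest at the transition state. The forecaster argued that O4 would have to reach a doubly substituted carbon and expected O4-C5 to stay the longer of the two. The forecaster reasoned that the polarity match should favour the climb from a weakly bound complex, and it guessed a figure for that barrier. It concluded that the transition state should be early, since both forming bonds should still be long and the ring should be far from closed.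

Now to the optimised structure. At the saddle point the reacting atoms form a ring of five atoms, and the shape is s-cis: the oxygen of the carbonyl group on C5 lies on the same side of its bond to C5 as the double bond C9-C5. The carbon end of the new ring shows C1-C9 measuring 2.12 Å at the transition state. The forecast of 2.15 Å for C1-C9 was 0.03 Å too long, which counts as a hit. At the oxygen end the structure has O4-C5 measuring 2.46 Å. The forecast of 2.50 Å for O4-C5 was 0.04 Å too long, which counts as a hit. For scale, the product carries C1-C9 measuring 1.51 Å at the product end of the path and O4-C5 measuring 1.40 Å.

How far have the new bonds come? Charges are IAO charges and bond orders are Wiberg bond orders in the IAO basis, at B3LYP-D3(BJ)/def2-SVP. The saddle point carries a bond order of 0.35 for C1-C9 at the transition state and a bond order of 0.15 for O4-C5. Of the bonds the partners bring along, it has a bond order of 2.03 for C1-N7, a bond order of 1.55 for C9-C5 and a bond order of 1.43 for N7-O4. As progress, C1-C9 stands at 35% of its change in bond order, and O4-C5 stands at 15% of its change in bond order. The two forming bonds have made 25% of their change in bond order on average, with a synchronicity of 0.61 at the transition state. The blind forecast that the transition state would be early holds: the transition state is early.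

Now for the energy. Energies are given in electronic energy at ωB97M-V/def2-TZVP//B3LYP-D3(BJ)/def2-SVP in the gas phase and a barrier is counted from the complex of the two partners, unless something else is named. Reshaping the two molecules has its price: the electronic distortion energy of partner B at B3LYP-D3(BJ)/def2-SVP in the gas phase, 4.3 kcal/mol, is smaller than that of partner A, 15.8 kcal/mol. Against that price stands an electronic interaction energy of -15.4 kcal/mol between the two distorted partners at the transition state at B3LYP-D3(BJ)/def2-SVP in the gas phase. Across the whole step the calculation has a reaction energy of -46.1 kcal/mol in electronic energy between the minima at the two ends of the path at ωB97M-V/def2-TZVP//B3LYP-D3(BJ)/def2-SVP in the gas phase. One figure for the climb is a barrier that comes to 4.6 kcal/mol in electronic energy above the separated molecules at B3LYP-D3(BJ)/def2-SVP in the gas phase. The other figure is a barrier that comes to 15.3 kcal/mol in electronic energy above the complex of the two partners at ωB97M-V/def2-TZVP//B3LYP-D3(BJ)/def2-SVP in the gas phase. The blind forecast of 12.0 kcal/mol for the barrier in electronic energy above the complex of the two partners at ωB97M-V/def2-TZVP//B3LYP-D3(BJ)/def2-SVP in the gas phase was 3.3 kcal/mol too low.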